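How far apart do the two kinds of calculation put the barrier of this step, and what do I allow for on a next step of its class?

Let us begin with the drawing, `C#[C:3][CH:4](O)[CH:9](C)C>>C[C:9](C)=[CH:4]O.C#[CH:3]`, where a hydroxyl group and an ethynyl group sit on C4, and two methyl groups sit on the neighbouring C9. The class of this step gathers steps that start from one molecule, drawn from two public data sets and recomputed alike, in each of which, as here, a carbon-hydrogen bond forms, a carbon-carbon bond breaks, a carbon-hydrogen bond breaks and a carbon-carbon single bond becomes a double bond. In the steps of one class the same bonds change and the same ones share an atom; the members have at most 10 non-hydrogen atoms.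

The single reactant, `C#[C:3][CH:4](O)[CH:9](C)C`, is an alcohol with a carbon-carbon triple bond at one end of its chain. C3 is the inner carbon of that triple bond, and the outer carbon bears one hydrogen. C4 also bears one hydrogen and is joined to both C3 and C9. C9 bears H9 as well. The C9-H9 bond breaks and the C3-H9 bond forms. In the same step the C4-C3 bond breaks, and C4-C9 rises to a double bond. At the saddle point, C3, C4, C9 and H9 make up a ring of four atoms. Two molecules come out of the step. One is the enol `C[C:9](C)=[CH:4]O`, whose new double bond joins C4 and C9. The other is acetylene, `C#[CH:3]`, in which C3 now bears the former H9.

Gas phase, electronic energies, barriers from the minimum at the reactant end of the path; the geometries come from B3LYP-D3(BJ)/def2-SVP. At M06-2X/def2-TZVP this step's barrier is 90.8 kcal/mol, at ωB97M-V/def2-TZVP 88.6 kcal/mol: a move by -2.2 kcal/mol. Among the 309 steps of its class computed alike the median move is +0.2 kcal/mol; between -1.6 kcal/mol and +1.3 kcal/mol lie eight of ten: this step lies under the lower end of that span. The class's median move, +0.2 kcal/mol, is small: what counts on a next step of this class computed alike is the allowance: the barrier at M06-2X/def2-TZVP with the median added came within 1.8 kcal/mol of the barrier at ωB97M-V/def2-TZVP in eight of ten or more of these steps. Taken as it is, this step's barrier at M06-2X/def2-TZVP misses the one at ωB97M-V/def2-TZVP by 2.2 kcal/mol; with the median added it reads 91.0 kcal/mol and misses by 2.4 kcal/mol: outside the allowance; on this step the median added makes the miss larger, not smaller. This step belongs to the 309 steps counted.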